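Student: Which atoms of these two molecules end up bonded to each other, and what sits on them?

Tutor: Let us begin with the groups at the reacting atoms, in the step as drawn: `C1CC1[C:3](C1CC1)=[S+:4][O-:2].FC(F)(F)[C:5]#[C:7]C(F)(F)F>>FC(F)(F)[C:5]1=[C:7](C(F)(F)F)[O:2][S:4][C:3]1(C1CC1)C1CC1`.

The step drawn here, read from left to right, is a 1,3-dipolar cycloaddition of a sulfine (a thiocarbonyl oxide) to an alkyne.

Take the left side molecule by molecule. In `[O-:2][S+:4]=[C:3](C1CC1)C1CC1`, C3 bears two cyclopropyl groups and has a double bond to S4. S4 carries a formal positive charge and is bonded to O2, which carries a formal negative charge. C3, S4 and O2 make a chain of three atoms, and C3 holds no hydrogen. The other molecule, `FC(F)(F)[C:5]#[C:7]C(F)(F)F`, is a small alkyne: C5 and C7 are joined by a triple bond, and each of them bears one trifluoromethyl group.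

The right side is a single neutral molecule, `FC(F)(F)[C:7]1=[C:5](C(F)(F)F)[C:3](C2CC2)(C2CC2)[S:4][O:2]1`. It contains a five-membered ring made of one oxygen, one sulfur and three carbons. Two new bonds link the partners: C3-C5 forms, and O2-C7 forms. The ends of the chain have thus been joined to the two alkyne carbons. C3-S4 drops to a single bond, and C5-C7 drops to a double bond. C3 now has four single bonds, to S4, to C5 and to its two cyclopropyl groups. S4 and O2 carry no formal charge on this side.

The comparison is of electronic energies in the gas phase; the two levels differ in how the energy is computed, not in the structures: the geometries are those of B3LYP-D3(BJ)/def2-SVP; a reaction energy is the difference between the separate, relaxed molecules of the two sides.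

For this step the calculation gives a reaction energy of -54.3 kcal/mol at B3LYP/def2-SVP and of -65.4 kcal/mol at B3LYP-D3(BJ)/def2-SVP; that is a shift of -11.1 kcal/mol.

Within the class, over 679 counted steps, the median shift is -8.7 kcal/mol, with eight of ten between -10.6 kcal/mol and -6.5 kcal/mol; among those counted, this step lies under that span.

On a further step of the class, take 8.7 kcal/mol off the value at B3LYP/def2-SVP, and the result estimates that step's reaction energy at B3LYP-D3(BJ)/def2-SVP, with a margin of 2.2 kcal/mol, as far as that span reaches from the median; the margin tells how well the one level can stand in for the other in this class, not how accurate either is.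

Worked on this step, -54.3 kcal/mol less 8.7 kcal/mol makes -63.0 kcal/mol; at B3LYP-D3(BJ)/def2-SVP the calculation gives -65.4 kcal/mol; the difference, 2.4 kcal/mol, is outside the margin. A basis as small as def2-SVP describes oxidised sulfur poorly. With the geometries unchanged, a better level, ωB97M-V/def2-TZVP, gives this step a reaction energy of -54.9 kcal/mol.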